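How much does the barrier of this cycloaddition change if the methoxy group on the diene becomes a chlorine atom?

Let us take it slowly and start from the drawings. The methoxy diene is `C/[CH:5]=[CH:4]/[CH:3]=[CH:1]/OC`, the chloro diene is `C/[CH:5]=[CH:4]/[CH:3]=[CH:1]/Cl`, and both meet the aldehyde `[CH2:9]=[CH:7]C=O`. Along the diene chain the atoms run C1, C3, C4, C5. C1 carries the methoxy group or the chlorine atom, and C5 carries a methyl group. In the aldehyde, C7 carries the aldehyde group and C9 is the methylene end. C5-C9 and C1-C7 form, so each end of the diene gains a new bond. C9-C7 drops to a single bond. C3-C1 drops to a single bond. C5-C4 drops to a single bond. C4-C3 rises to a double bond. The reacting atoms form a ring of six atoms at the transition state, which in both members is exo and has the aldehyde carbonyl group s-cis to the reacting double bond C9-C7. The group that varies therefore sits directly on an atom that gains a bond, and the methyl group on C5 is common to both.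

From these structures alone, a forecaster expected the oxygen lone pair of the methoxy group to feed the diene and, mistakenly, to make C1 a good nucleophilic end toward C7; such donation in fact makes the far carbon, C5, the nucleophilic end, toward the electrophilic C9. The forecaster reasoned that chlorine would donate its lone pairs weakly and that its inductive pull would oppose that donation. The forecaster concluded that the methoxy member would have the lower barrier, and that the gap between the two would be a clear one.

For everything that comes now, energies are given in electronic energy at ωB97M-V/def2-TZVP//B3LYP-D3(BJ)/def2-SVP in the gas phase, unless something else is named, and a barrier is counted from the separated molecules. The blind forecast that the methoxy member would have the lower barrier holds: the barrier in electronic energy above the separated molecules at ωB97M-V/def2-TZVP//B3LYP-D3(BJ)/def2-SVP in the gas phase for the methoxy member, 16.3 kcal/mol, is lower than that for the chloro member, 17.4 kcal/mol. On the size of the gap, the blind forecast of 4.0 kcal/mol for the gap by which the methoxy member would lie below the other, both barriers taken in electronic energy above the separated molecules at ωB97M-V/def2-TZVP//B3LYP-D3(BJ)/def2-SVP in the gas phase, came out 2.9 kcal/mol too large. Put directly, the barrier in electronic energy above the separated molecules at ωB97M-V/def2-TZVP//B3LYP-D3(BJ)/def2-SVP in the gas phase of the chloro member lies 1.1 kcal/mol above that of the methoxy member. Alongside these barriers, the barrier in electronic energy above the separated molecules at B3LYP-D3(BJ)/def2-SVP in the gas phase for the chloro member, 10.1 kcal/mol, is higher than that for the methoxy member, 8.5 kcal/mol.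

Now to the two transition states, one bond at a time. Charges are IAO charges and bond orders are Wiberg bond orders in the IAO basis, at B3LYP-D3(BJ)/def2-SVP. The change on C1 sends us to C1-C7, the new bond at that carbon, and then to its counterpart C5-C9. The transition state is early in both members. Reading the two bonds in one member and then in the other, C5-C9 is further along than C1-C7 at the transition state of the methoxy member, and C5-C9 is further along than C1-C7 at the transition state of the chloro member.

How evenly do the two new bonds change in each member? The synchronicity at the transition state of the chloro member, 0.70, is larger than that at the transition state of the methoxy member, 0.51. One shared feature belongs here as well: the two members are about the same in the mean share of their change in bond order that the two forming bonds have made and the charge on C9, all at the transition state.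

Next comes the carbon that carries the varied group. The charge on C1 at the transition state of the methoxy member, 0.11 e, is more positive than that at the transition state of the chloro member, -0.13 e. At the other end of the diene, the calculation has -0.10 e on C5 at the transition state of the methoxy member and -0.08 e on C5 at the transition state of the chloro member.

Where does the step end? The reaction energy in electronic energy between the separate, relaxed molecules of the two sides at ωB97M-V/def2-TZVP//B3LYP-D3(BJ)/def2-SVP in the gas phase for the chloro member, -44.6 kcal/mol, is lower than that for the methoxy member, -39.2 kcal/mol.

Back at the transition state, C7 is the carbon that meets C1 and carries the aldehyde group. The charge on C7 at the transition state of the methoxy member, -0.25 e, is more negative than that at the transition state of the chloro member, -0.21 e.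

Does the charge on C7 go along with the barrier in this pair?

In this pair the lower barrier in electronic energy above the separated molecules at ωB97M-V/def2-TZVP//B3LYP-D3(BJ)/def2-SVP in the gas phase goes with the more negative charge on C7 at the transition state.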